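In `CS[c:4]1o[cH:7][cH:2][cH:8]1` the five-membered ring holds one oxygen atom and four carbon atoms. C4 bears the methylsulfanyl group and is bonded to the ring oxygen and to C8. C7, on the other side of the oxygen, bears a hydrogen atom and is bonded to C2. As drawn, C4-C8 and C2-C7 are double bonds and C8-C2 is the single bond between them. In `N#C/[CH:1]=[CH:6]\C#N` the double bond C1-C6 carries one cyano group and one hydrogen atom on each carbon, and the two cyano groups stand on the same side of it.

The product `CS[C@@:4]12O[C@@H:7]([CH:2]=[CH:8]1)[C@H:6](C#N)[C@@H:1]2C#N` shows what has to happen. C4-C1 forms and C7-C6 forms, so the oxygen atom becomes a bridge between C4 and C7. C4-C8, C2-C7 and C1-C6 each drop to a single bond, and C8-C2 rises to a double bond. C4 ends up with four different neighbours: sulfur, oxygen, C8 and C1. At the saddle point the reacting atoms C4, C8, C2, C7, C6 and C1 form a ring of six atoms, and the approach located is the exo one.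

The saddle point and the minima on both sides were optimised at B3LYP-D3(BJ)/def2-SVP; every other level enters as a single point on those geometries. How high is the barrier at the geometry's own level? By how much does the number differ at each of the other four levels, and in which direction? For the energies, what follows is electronic energy at B3LYP-D3(BJ)/def2-SVP in the gas phase wherever nothing else is named, with each barrier counted from the separated molecules.

The shifts come before the barriers, one level after another. For the other level with the same basis set, set against B3LYP-D3(BJ)/def2-SVP, PBE0-D3(BJ)/def2-SVP//B3LYP-D3(BJ)/def2-SVP lowers the barrier, counted from the separated molecules, by 4.0 kcal/mol, both in electronic energy in the gas phase. For the next level, set against B3LYP-D3(BJ)/def2-SVP, M06-2X/6-311+G(d,p)//B3LYP-D3(BJ)/def2-SVP raises the barrier, counted from the separated molecules, by 1.5 kcal/mol, both in electronic energy in the gas phase. With the same functional name and another basis set, set against B3LYP-D3(BJ)/def2-SVP, M06-2X/def2-TZVP//B3LYP-D3(BJ)/def2-SVP raises the barrier, counted from the separated molecules, by 3.8 kcal/mol, both in electronic energy in the gas phase. For the remaining level, set against B3LYP-D3(BJ)/def2-SVP, ωB97X-D/def2-TZVP//B3LYP-D3(BJ)/def2-SVP raises the barrier, counted from the separated molecules, by 6.3 kcal/mol, both in electronic energy in the gas phase.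

The barriers themselves stand in the same order. The optimisation level yields a barrier of 11.9 kcal/mol in electronic energy above the separated molecules at B3LYP-D3(BJ)/def2-SVP in the gas phase. The single point of the second level gives a barrier of 7.9 kcal/mol in electronic energy above the separated molecules at PBE0-D3(BJ)/def2-SVP//B3LYP-D3(BJ)/def2-SVP in the gas phase. Next comes a barrier of 13.4 kcal/mol in electronic energy above the separated molecules at M06-2X/6-311+G(d,p)//B3LYP-D3(BJ)/def2-SVP in the gas phase. The fourth entry is a barrier of 15.7 kcal/mol in electronic energy above the separated molecules at M06-2X/def2-TZVP//B3LYP-D3(BJ)/def2-SVP in the gas phase. The series closes with a barrier of 18.2 kcal/mol in electronic energy above the separated molecules at ωB97X-D/def2-TZVP//B3LYP-D3(BJ)/def2-SVP in the gas phase.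

What does forming the bicyclic product return? For the geometry's own level the calculation finds a reaction energy of -5.9 kcal/mol in electronic energy between the separate, relaxed molecules of the two sides at B3LYP-D3(BJ)/def2-SVP in the gas phase. The second level has a reaction energy of -14.8 kcal/mol in electronic energy between the separate, relaxed molecules of the two sides at PBE0-D3(BJ)/def2-SVP//B3LYP-D3(BJ)/def2-SVP in the gas phase. Then follows a reaction energy of -11.6 kcal/mol in electronic energy between the separate, relaxed molecules of the two sides at M06-2X/6-311+G(d,p)//B3LYP-D3(BJ)/def2-SVP in the gas phase. The fourth value is a reaction energy of -8.1 kcal/mol in electronic energy between the separate, relaxed molecules of the two sides at M06-2X/def2-TZVP//B3LYP-D3(BJ)/def2-SVP in the gas phase. The list ends with a reaction energy of -7.5 kcal/mol in electronic energy between the separate, relaxed molecules of the two sides at ωB97X-D/def2-TZVP//B3LYP-D3(BJ)/def2-SVP in the gas phase.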